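Question: for the rearrangement of `C=COC/C=C\c1ccoc1`, how do the chair path and the boat path compare in barrier, and what differs at their transition states?

Answer. With labels the reactant is `c1cc(/[CH:7]=[CH:2]\[CH2:5][O:6][CH:9]=[CH2:3])co1`. A furan ring sits on C7, and C7 is doubly bonded to C2. C2 is joined to the methylene carbon C5, C5 to the ether oxygen O6 and O6 to C9, and C9 is doubly bonded to the terminal methylene carbon C3. The C7-C2 double bond is drawn cis, with the furan ring and C5 on the same side. C3 and C9 carry only hydrogen outside the chain.

The reaction as drawn is `c1cc(/[CH:7]=[CH:2]\[CH2:5][O:6][CH:9]=[CH2:3])co1>>c1cc([C@H:7]([CH2:3][CH:9]=[O:6])[CH:2]=[CH2:5])co1`. C3-C7 forms and O6-C5 breaks. C9-O6 and C5-C2 each rise to a double bond, while C3-C9 and C2-C7 each drop to a single bond. In the product, C7 bears the furan ring, the vinyl group C2-C5 and the chain C3-C9, which ends in the aldehyde.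

There is a fork here only in shape. Both paths change the same bonds, and in each the reacting atoms form a ring of six atoms. One path goes by the name chair, the other by the name boat.

The forecaster reasoned that a chair would keep the six atoms staggered. It expected that a boat would impose eclipsing between the central fragments. A boat should also bring its flagpole positions close together, and that contact should involve the furan ring on C7 or the hydrogens on C9 and C2. The forecaster reasoned that the cis double bond would force the furan ring into a pseudoaxial position in the chair. That position should cost the chair something, and the same group should sit in a less encumbered orientation in the boat. The forecaster reasoned that the furan ring would act on C7 equally in either shape. The forecaster expected that the chair path would have the lower barrier, with a reduced margin.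

Barriers are counted from the reactant at its lowest located minimum; unless something else is named they are given in electronic energy, in the gas phase, at ωB97M-V/def2-TZVP//B3LYP-D3(BJ)/def2-SVP. The blind forecast that the chair path would have the lower barrier holds: the barrier in electronic energy above the reactant at its lowest located minimum at ωB97M-V/def2-TZVP//B3LYP-D3(BJ)/def2-SVP in the gas phase on the boat path, 40.4 kcal/mol, is higher than that on the chair path, 35.6 kcal/mol. On the size of the gap, the blind forecast of 3.0 kcal/mol for the gap by which the chair path would lie below the other, both barriers taken in electronic energy above the reactant at its lowest located minimum at ωB97M-V/def2-TZVP//B3LYP-D3(BJ)/def2-SVP in the gas phase, came out 1.8 kcal/mol too small, which counts as a hit.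

Now the two paths side by side. The chair path is favoured over the boat path, of the paths computed, and the barrier in electronic energy above the reactant at its lowest located minimum at ωB97M-V/def2-TZVP//B3LYP-D3(BJ)/def2-SVP in the gas phase of the boat path lies 4.8 kcal/mol above that of the chair path.

What distinguishes the two transition states? By bond order is meant the Wiberg bond order in the IAO basis, by charge the IAO charge, at B3LYP-D3(BJ)/def2-SVP. On their position along the path, the transition state is central in both paths. The two paths are about the same in the mean share of their change in bond order that the two forming and breaking bonds have made, the charge on C3, the charge on O6, the charge on C5 and the charge on C7, all at the transition state.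

The next question concerns the bond that breaks and the bond that forms. For the chair shape, at the chair transition state, C3-C7 is less advanced than O6-C5. Turning to the boat shape, O6-C5 is further along than C3-C7 at the boat transition state. Measured as one number for each shape, the synchronicity at the boat transition state, 0.57, is smaller than that at the chair transition state, 0.65.

Both paths end at the product `C=C[C@@H](CC=O)c1ccoc1`, and the energy of the whole step comes next: the reaction energy in electronic energy between the separate, relaxed molecules of the two sides at ωB97M-V/def2-TZVP//B3LYP-D3(BJ)/def2-SVP in the gas phase on the chair path, -14.1 kcal/mol, and that on the boat path, -14.1 kcal/mol, are about the same.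

The two barriers appear once more with the energies of the geometry optimisation itself: the barrier in electronic energy above the reactant at its lowest located minimum at B3LYP-D3(BJ)/def2-SVP in the gas phase on the boat path, 33.7 kcal/mol, is higher than that on the chair path, 30.2 kcal/mol.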